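`[CH:4]#[N+:5][O-:3].COC[CH:6]=[CH2:7]>>COC[C@@H:6]1[CH:4]=[N:5][O:3][CH2:7]1`

`C[C:4]#[N+:5][O-:3].COC[CH:6]=[CH2:7]>>COC[C@@H:6]1[C:4](C)=[N:5][O:3][CH2:7]1`

One class holds both reactions shown: taken from left to right as drawn, either one is a 1,3-dipolar cycloaddition of a nitrile oxide to an alkene.

One group is changed: the hydrogen on C4 in the hydrogen member is a methyl group in the methyl member. Left-hand side of each reaction: two molecules. One is the nitrile oxide, a chain C4, N5, O3 with a triple bond between C4 and N5, a formal plus on N5 and a formal minus on O3. The other, the same in both members, is an alkene with the double bond C6-C7 and a methoxymethyl group on C6. Right-hand side: one neutral molecule with a ring of five atoms, C4, N5, O3, C7, C6. New there are C4-C6 and O3-C7. C6-C7 drops to a single bond, and C4-N5 is drawn as a double bond. No bond is gone entirely. The changed group sits directly on C4, an atom whose bonds change, on both sides: on the nitrile oxide carbon at left, on a ring carbon at right.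

The four numbers rest on the structures optimised at B3LYP-D3(BJ)/def2-SVP; the four reaction energies are electronic energies, computed for the gas phase; both reaction energies are defined alike: the difference between the separate, relaxed molecules of the two sides, with the left-hand side subtracted; lower means further towards the negative; at 1.0 kcal/mol or less apart, two reaction energies are too close to call. For the reaction energy at B3LYP-D3(BJ)/def2-SVP the calculation returns -43.2 kcal/mol for the hydrogen member and -43.0 kcal/mol for the methyl member; neither is named as the lower, since 0.2 kcal/mol is too close to call. At B3LYP-D3(BJ)/def2-TZVP the reaction energy of the hydrogen member is -40.0 kcal/mol and that of the methyl member -38.8 kcal/mol: the hydrogen member is lower in reaction energy by 1.2 kcal/mol. The methyl member's reaction energy less the hydrogen member's equals the energy of an exchange on paper, in which the methyl member's reaction runs forwards and the hydrogen member's backwards. Putting B3LYP-D3(BJ)/def2-TZVP in place of B3LYP-D3(BJ)/def2-SVP shifts the hydrogen member's reaction energy by +3.2 kcal/mol and the methyl member's by +4.2 kcal/mol; the difference was +0.2 kcal/mol and becomes +1.2 kcal/mol: a change of 1.0 kcal/mol. Within the class (865 counted pairs from 961 reactions), the median shift of a reaction energy is 4.4 kcal/mol in size, the median change of a difference 0.5 kcal/mol; eight in ten differences change by 0.9 kcal/mol or less; a lower member is named at B3LYP-D3(BJ)/def2-SVP in 624 pairs; at B3LYP-D3(BJ)/def2-TZVP that member stays lower in 541, gives way in none, and the call is too close in 83; this pair is one of the pairs counted for the class. If a further pair from the class is to be judged, the difference at B3LYP-D3(BJ)/def2-TZVP can be put equal to the one at B3LYP-D3(BJ)/def2-SVP, a rule that is off by 0.9 kcal/mol or less eight times out of ten; in 541 of the 624 ranked pairs the lower member stays the same; one reaction energy alone shifts by 4.4 kcal/mol in the median, at least double the 0.5 kcal/mol of a difference; what is measured is the change of level, not the error of either level. This pair's own difference changes by 1.0 kcal/mol between the two settings, outside the rule's 0.9 kcal/mol; and a ranking is possible at B3LYP-D3(BJ)/def2-TZVP (the hydrogen member lower) but not at B3LYP-D3(BJ)/def2-SVP.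

How often such an estimate holds was counted on some computed cases of the class; for further cases it may hold less often.

The reaction energies are better taken from ωB97M-V/def2-TZVP, which on the same geometries gives -49.2 kcal/mol for the hydrogen member and -48.9 kcal/mol for the methyl member.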